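Bonds have to be made and broken in the reaction `C/[CH:7]=[N:4]\O.C[C:6](=O)[NH2:1]>>C[C:6](=O)[N:4](O)[C@@H:7](C)[NH2:1]`. N1-C7 forms, C6-N4 forms, and C6-N1 breaks. Its class: steps of two public data sets, computed anew, in which bonds between the same elements form, break and change their order in the same pattern.

What are the two molecules? One, `C/[CH:7]=[N:4]\O`, is acetaldehyde oxime. C7 carries a methyl group and one hydrogen and is doubly bonded to N4, and N4 carries a hydroxyl group. The other, `C[C:6](=O)[NH2:1]`, is acetamide. C6 carries a methyl group and a carbonyl oxygen, and it is bonded to N1, the nitrogen of the amino group, which has two hydrogens.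

What happens at each of these atoms? C6-N1 breaks, and this parts the acetyl group, made up of C6 with its methyl group and its carbonyl oxygen, from the amino group. N1-C7 forms, and the amino group is then bonded to the carbon of the oxime. C6-N4 forms, and the acetyl group is then bonded to the nitrogen of the oxime. C7-N4 drops to a single bond.

Does any hydrogen change its place? Between the drawn structures none does. N1 has its two hydrogens on both sides of the reaction, the hydroxyl group stays on N4, and the carbonyl group of C6 is drawn unchanged.

How many atoms take part in the reorganisation? The reacting atoms N1, C6, N4 and C7 form a ring of four atoms at the saddle point.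

What is new in the product, `C[C:6](=O)[N:4](O)[C@@H:7](C)[NH2:1]`? N4 now bears the acetyl group, the hydroxyl group and C7, all through single bonds. C7 now bears the amino group, and it is a stereocentre, drawn with one configuration.

Barriers from the separated molecules, in electronic energy, in the gas phase, on geometries optimised at B3LYP-D3(BJ)/def2-SVP. From B3LYP/def2-SVP to B3LYP-D3(BJ)/def2-SVP this step's barrier goes from 49.3 kcal/mol to 43.3 kcal/mol: by -6.0 kcal/mol. In its class, 106 steps computed alike, the same change comes to -6.7 kcal/mol in the median and to between -8.1 kcal/mol and -5.1 kcal/mol in eight of ten: this step lies inside that span. In eight of ten or more of these steps the class's median, added to the barrier at B3LYP/def2-SVP, gave the barrier at B3LYP-D3(BJ)/def2-SVP to within 1.6 kcal/mol: on a next step of the class computed alike allow for that much. For this step too the sum came within the allowance: 42.6 kcal/mol, 0.7 kcal/mol from its barrier at B3LYP-D3(BJ)/def2-SVP; taken as it is, the barrier at B3LYP/def2-SVP misses that at B3LYP-D3(BJ)/def2-SVP by 6.0 kcal/mol; this step is itself among the 106 steps counted.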